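`C/[CH:9]=[CH:6]/[CH2:5][CH2:2]/[CH:7]=[CH:1]/C(N)=O>>C[C@@H:9]([CH:6]=[CH2:5])[C@@H:1](C(N)=O)[CH:7]=[CH2:2]`

`C/[CH:9]=[CH:6]/[CH2:5][CH2:2]/[CH:7]=[CH:1]/c1ccoc1>>C[C@@H:9]([CH:6]=[CH2:5])[C@@H:1](c1ccoc1)[CH:7]=[CH2:2]`

Each of the two reactions drawn here, read from left to right, is a Cope rearrangement.

Both reactions run along the same chain of six carbons, C9, C6, C5, C2, C7 and C1, in which the double bonds C9-C6 and C7-C1 are separated by the two methylene carbons C5 and C2. Both double bonds are drawn trans, and C9 carries a methyl group in both molecules. In each member, C9-C1 forms and C5-C2 breaks. C6-C5 rises to a double bond and C2-C7 rises to a double bond; C9-C6 drops to a single bond and C7-C1 drops to a single bond. The one group that is changed sits directly on C1, an end of the new bond. In the carbamoyl member it is bonded to C1 through its carbonyl carbon, which also bears the oxygen and an amino nitrogen. In the 3-furyl member it is a five-membered ring of four carbons and one oxygen, bonded to C1 through a ring carbon that has no bond to that oxygen. Each product is again an open-chain diene: C1 and C9 are neighbouring stereocentres, C1 bears the changed group and a vinyl group made of C7 and C2, and C9 bears the methyl group and a vinyl group made of C6 and C5.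

The two barriers have the same kind of zero: the reactant at its lowest located minimum; the kind of energy and the medium stay the same throughout: electronic energy, in the gas phase; one set of geometries, from B3LYP-D3(BJ)/def2-SVP, serves both levels; no lower barrier is named where the two lie within 1.0 kcal/mol. For the carbamoyl member the barrier at B3LYP/def2-SVP is 37.8 kcal/mol, for the 3-furyl member it is 40.3 kcal/mol; between the two lies a gap of 2.5 kcal/mol, the carbamoyl member being the lower. At B3LYP-D3(BJ)/def2-SVP one finds a barrier of 32.1 kcal/mol for the carbamoyl member and of 34.4 kcal/mol for the 3-furyl member: the carbamoyl member has the lower barrier, by 2.3 kcal/mol. The carbamoyl member's barrier moves by -5.7 kcal/mol from B3LYP/def2-SVP to B3LYP-D3(BJ)/def2-SVP, the 3-furyl member's by -5.9 kcal/mol; the 3-furyl member's barrier less the carbamoyl member's makes a gap of +2.5 kcal/mol before the change and of +2.3 kcal/mol after, a move of 0.2 kcal/mol. For the 254 pairs counted in this class, which 197 reactions make up, a barrier's move has a median size of 2.7 kcal/mol, a gap's move one of 0.5 kcal/mol, and eight of ten gaps move by no more than 0.9 kcal/mol; of the 156 pairs whose gap is called at B3LYP/def2-SVP, the order at B3LYP-D3(BJ)/def2-SVP is the same in 134, the reverse in 1 and too close to call in 21; the count takes in this pair too. If a further pair of this class is in question, take the gap at B3LYP/def2-SVP as the estimate of the gap at B3LYP-D3(BJ)/def2-SVP, usually to within 0.9 kcal/mol; the barriers themselves move at least twice as far: 2.7 kcal/mol in the median against 0.5 kcal/mol; none of these numbers says how accurate either level is. Worked on this pair: a move of 0.2 kcal/mol, within the allowance of 0.9 kcal/mol; the pair's order holds: the carbamoyl member has the lower barrier at B3LYP/def2-SVP and at B3LYP-D3(BJ)/def2-SVP.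

How often such an estimate holds was counted on some computed cases of the class; for further cases it may hold less often.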